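`COC(=O)[C:2](S(C)(=O)=O)=[N+:9]=[N-:1].c1coc([C:5]#[CH:3])c1`

What barrier does this diazo compound face in adding to the alkyne, and how far does the figure differ from one surrounding to another?

The ring to watch at the saddle point has five atoms, C2, N9, N1, C3 and C5, and the reaction as drawn is `COC(=O)[C:2](S(C)(=O)=O)=[N+:9]=[N-:1].c1coc([C:5]#[CH:3])c1>>COC(=O)[C@@:2]1(S(C)(=O)=O)[N:9]=[N:1][CH:3]=[C:5]1c1ccco1`. Start on the left. The diazo compound has a carbon, C2, that carries a methyl ester group and a methylsulfonyl group. C2 is doubly bonded to N9, and N9 is doubly bonded to the end nitrogen N1, with a formal plus on N9 and a formal minus on N1. That makes a chain of three atoms with C2 and N1 at its ends. The alkyne brings a triple bond between C5 and C3. C5 carries the furan ring through the furan carbon beside the ring oxygen, and C3 carries a hydrogen. Now read the right side. C2 is bonded to C5, the carbon with the furan ring, and N1 is bonded to C3, the carbon with the hydrogen. Every atom of both reactants is still there, and the nitrogens stay in the molecule. C2 now has four single bonds, to the ester group, the sulfonyl group, N9 and C5, and it is drawn as a stereocentre. The formal charges are gone from N9 and N1. Those two nitrogens are joined by a double bond in both drawings.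

No structure was relaxed in a solvent: each number there rests on single points at the gas-phase geometries and is set against the gas phase; energies are electronic, at B3LYP-D3(BJ)/def2-SVP, the barrier counted from the complex of the two partners; 0.5 kcal/mol or less counts as about the same. The saddle point in question is the one that brings C2 to C5 and N1 to C3. For the passage through it, the calculation gives a barrier of 23.8 kcal/mol in the gas phase. The conductor-like model lowers the barrier by 0.5 kcal/mol in acetonitrile and lowers it by 0.2 kcal/mol in toluene: both count as about the same as in the gas phase. SMD lowers the barrier by 0.8 kcal/mol in acetonitrile and lowers it by 0.5 kcal/mol in toluene: the second counts as about the same as in the gas phase. For each solvent the two continuum models, the conductor-like one and SMD, give barriers within 0.5 kcal/mol of each other. By charge is meant the IAO charge. The labelled atoms are the diazo carbon C2, the two diazo nitrogens N9 and N1 and the alkyne carbons C5 and C3; at them C2-C5 and N1-C3 form, C2-N9 drops to a single bond, and the triple bond C5-C3 becomes a double bond. At the transition state the labelled atoms bear 0.26 e less charge, signs aside, than at the reactant end of the path. Take 100 steps computed alike whose labelled atoms bear over 0.10 e less charge, signs aside, at the transition state: acetonitrile in the conductor-like model lowers the barrier in 31 of them, leaves it about the same in 35 and raises it in 34; this step is among the 35 with about the same barrier; in SMD acetonitrile lowers this step's barrier.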